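`C#C[CH2:7][C:6](=O)[NH2:5]`

C7-H5 has to form, and N5-H5 and C6-C7 have to break, in this reaction: `C#C[CH2:7][C:6](=O)[NH2:5]>>C#C[CH3:7].O=[C:6]=[NH:5]`. Its class: steps of two public data sets, computed anew, in which bonds between the same elements form, break and change their order in the same pattern. The starting material is a primary amide whose carbonyl carbon, C6, carries a propargyl group. As drawn, C6 has a double bond to oxygen, a single bond to the amide nitrogen N5 and a single bond to the methylene carbon C7. N5 carries two hydrogens, and H5 is one of them. C7 carries two hydrogens of its own and, on its other side, the alkyne, a carbon-carbon triple bond that ends in a hydrogen. H5 is the atom that changes partner: N5-H5 breaks and C7-H5 forms. C6-C7 breaks as well, and that cuts the one molecule into two. N5-C6 rises to a double bond. The carbonyl oxygen keeps its double bond to C6, and the alkyne keeps its triple bond and its terminal hydrogen. Every species is drawn neutral, with no charged atom on either side. At the saddle point the reacting atoms C7, C6, N5 and H5 form a ring of four atoms. Two molecules come out of the step. One is propyne, where the new C7-H5 bond gives C7 a third hydrogen and makes it a methyl group on the alkyne. The other is isocyanic acid, where the new double bond gives C6 two double bonds, one to N5 and one to oxygen, and N5 keeps one hydrogen. The geometries come from B3LYP-D3(BJ)/def2-SVP; the barriers, electronic energies in the gas phase, count from the minimum at the reactant end of the path. 81.8 kcal/mol at B3LYP/def2-SVP, 82.1 kcal/mol at B3LYP-D3(BJ)/def2-SVP: this step's barrier moves by +0.3 kcal/mol between the two. For that change the class's median is 0.0 kcal/mol over 175 steps computed alike; eight of ten lie between -0.5 kcal/mol and +0.6 kcal/mol; this step lies inside that span. The class's median move, 0.0 kcal/mol, is small: what counts on a next step of this class computed alike is the allowance: the barrier at B3LYP/def2-SVP with the median added came within 0.6 kcal/mol of the barrier at B3LYP-D3(BJ)/def2-SVP in eight of ten or more of these steps. This step's own sum, 81.8 kcal/mol, misses its barrier at B3LYP-D3(BJ)/def2-SVP by 0.3 kcal/mol: within the allowance; with nothing added the two barriers lie 0.3 kcal/mol apart; this step is itself among the 175 steps counted.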